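In `C/[CH:6]=[CH:1]/[CH:5]=[CH:7]/Cl.Fc1ccccc1C[CH:9]=[O:4]>>C[C@H:6]1[CH:1]=[CH:5][C@@H:7](Cl)[O:4][C@@H:9]1Cc1ccccc1F`, C6 carries a methyl group and C7 a chlorine atom, so the two ends of the chain of four carbons C6, C1, C5 and C7 differ: one holds a carbon substituent, the other a halogen. In the second molecule, C9 is the carbonyl carbon of an aldehyde. It bears one hydrogen and a methylene group, and that methylene links it to a benzene ring with a fluorine atom on the neighbouring ring carbon. O4 is bonded to C9 alone. Matching the labels across the arrow, C6 joins C9 and C7 joins O4, so the product holds a six-membered ring of C6, C1, C5, C7, O4 and C9. C6-C9 and C7-O4 form as new bonds. C9-O4 drops to a single bond, C6-C1 and C5-C7 drop to single bonds, and C1-C5 rises to a double bond. The step drawn here, read from left to right, is a hetero-Diels-Alder reaction of a diene with a heterodienophile. At the saddle point the reacting atoms form a ring of six atoms, and the transition state is exo.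

How high is that saddle point, and what does a figure for the barrier refer to? One saddle point can be quoted as several numbers, so the convention comes ahead of the figure. Unless the sentence names something else, read every energy as electronic energy at ωB97M-V/def2-TZVP on geometries from B3LYP-D3(BJ)/def2-SVP in the gas phase and every barrier as measured from the separated molecules. The climb to the saddle point comes out as a barrier of 23.7 kcal/mol in electronic energy above the separated molecules at ωB97M-V/def2-TZVP//B3LYP-D3(BJ)/def2-SVP in the gas phase.

Does that figure stay put when the geometries are kept and only the energy evaluation is exchanged? Level after level on the same structures (the saddle point and the minima on both sides, from B3LYP-D3(BJ)/def2-SVP), the barrier in electronic energy above the separated molecules in the gas phase reads 17.9 kcal/mol at B3LYP-D3(BJ)/def2-SVP, 17.4 kcal/mol at B3LYP-D3(BJ)/6-31G(d), 22.5 kcal/mol at B3LYP-D3(BJ)/def2-TZVP, 24.1 kcal/mol at M06-2X/def2-TZVP and 23.7 kcal/mol at ωB97M-V/def2-TZVP. Three comparisons start from the level that supplied the geometries. The first concerns the other small calculation: in electronic energy in the gas phase, the change from B3LYP-D3(BJ)/def2-SVP to B3LYP-D3(BJ)/6-31G(d)//B3LYP-D3(BJ)/def2-SVP moves the barrier, counted from the separated molecules, by 0.5 kcal/mol: the two values count as about the same. For the second, in electronic energy in the gas phase, the change from B3LYP-D3(BJ)/def2-SVP to B3LYP-D3(BJ)/def2-TZVP//B3LYP-D3(BJ)/def2-SVP raises the barrier, counted from the separated molecules, by 4.6 kcal/mol. For the third, in electronic energy in the gas phase, the change from B3LYP-D3(BJ)/def2-SVP to M06-2X/def2-TZVP//B3LYP-D3(BJ)/def2-SVP raises the barrier, counted from the separated molecules, by 6.2 kcal/mol.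

Where does the step lead once the saddle point is passed? The step has a reaction energy of -29.1 kcal/mol in electronic energy between the minima at the two ends of the path at ωB97M-V/def2-TZVP//B3LYP-D3(BJ)/def2-SVP in the gas phase. The calculation also finds a reaction energy of -26.5 kcal/mol in electronic energy between the minima at the two ends of the path at B3LYP-D3(BJ)/def2-SVP in the gas phase.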